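Which bonds have to be made and which broken in `[N-:9]=[N+:2]=[O:1].CC(=O)N(C)C[C:4]#[CH:6]>>CC(=O)N(C)C[c:4]1[o:1][n:2][n:9][cH:6]1`? O1-C4 and N9-C6 are the two to make, and no bond is drawn as breaking outright. The step drawn here, read from left to right, is a 1,3-dipolar cycloaddition of nitrous oxide to an alkyne. What is each molecule? `[N-:9]=[N+:2]=[O:1]` is nitrous oxide, a chain of three atoms with O1 at one end, N9 at the other and N2 in the middle. As drawn, N2 carries a formal positive charge, N9 a formal negative charge and O1 no charge, and each link of the chain is a double bond. `[CH:6]#[C:4]CN(C)C(C)=O` is a terminal alkyne, with the triple bond between C4 and C6. What sits at those two carbons? C6 bears a hydrogen. C4 bears a methylene group, and that group leads to an amide nitrogen carrying a methyl group and an acetyl group. O1-N2 drops to a single bond, and C4-C6 drops to a double bond. What is new in `CC(=O)N(C)C[c:4]1[cH:6][n:9][n:2][o:1]1`? You find a five-membered ring of O1, N2, N9, C6 and C4, with no formal charges left; C4 now bears O1 and the methylene group, and C6 bears N9 and its hydrogen. One level throughout, B3LYP-D3(BJ)/def2-SVP, geometries and harmonic frequencies included; 298.15 K, ideal gases at 1 atm each; in this class two molecules meet at the saddle point; each barrier is taken from the separated molecules. The Gibbs free energy of activation is the electronic barrier plus the changes in zero-point energy and thermal enthalpy, plus the entropy term, which is minus the temperature times the change in entropy. This step's barrier is 21.8 kcal/mol in electronic energy and 32.7 kcal/mol in free energy: a correction of +10.9 kcal/mol. The entropy term alone comes to +10.9 kcal/mol: at the saddle point two molecules move as one unit, and free motion has turned into vibration. Counted over 119 of the class's steps, the correction has a median of +11.0 kcal/mol; the middle four fifths reach from +10.5 kcal/mol to +12.3 kcal/mol; the step told here lies inside that range. A margin of 1.3 kcal/mol around the electronic barrier plus 11.0 kcal/mol took in at least four in five of these steps: keep it for a further step. Here: 21.8 kcal/mol plus 11.0 kcal/mol makes 32.8 kcal/mol, against 32.7 kcal/mol computed: 0.1 kcal/mol apart, inside the margin.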